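The question: follow the reaction `CC(C)(C)[N+:9]([B-:2](F)(F)[CH2:8][CH:7]=[CH2:4])=[CH2:3]>>CC(C)(C)[N:9]([B:2](F)F)[CH2:3][CH2:4][CH:7]=[CH2:8]` from its reactant end to its product end, and say where its transition state lies and how high its barrier stands.

At the reactant end, boron B2 carries two fluorine atoms, the methylene carbon C8 of an allyl chain, and the nitrogen N9. N9 in turn carries a tert-butyl group and a double bond to the methylene carbon C3, and the formal charges sit as a minus on B2 and a plus on N9. The allyl chain runs from C8 through C7 to the terminal carbon C4, with its double bond between C7 and C4. The step drawn here, read from left to right, is a transfer of the allyl group from boron to the imine carbon within the adduct of an allylborane with an imine, over a ring of six, giving an aminoborane.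

Reading the two sides of the arrow against each other, C4-C3 forms and C8-B2 breaks. The double bond of the chain moves: C4-C7 drops to a single bond and C7-C8 rises to a double bond. N9-C3 drops to a single bond as well. The formal charges are gone on the right-hand side, where boron holds two fluorine atoms and N9, and where a new chain runs from N9 through C3 and C4 to C7 and C8, ending in a terminal double bond. Walking from C3 through N9, B2, C8 and C7 to C4 and back to C3 counts six atoms, so the bonds change around a ring of six.

The path has a single stage. Unless something else is named, barriers are counted from the minimum at the reactant end of the path and given in electronic energy, in the gas phase, at B3LYP-D3(BJ)/def2-SVP. Charges are IAO charges and bond orders are Wiberg bond orders in the IAO basis.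

The atoms to watch are C4, C3, C8 and B2. Once 3% of the stretch of the path in which the bonds change lies behind, the electronic energy at B3LYP-D3(BJ)/def2-SVP in the gas phase has come to 1.6 kcal/mol above the minimum at the reactant end of the path; C4-C3 measures 2.72 Å (bond order 0.09), C8-B2 measures 1.66 Å (0.81).

Where does the transition state lie? 44% of the stretch of the path in which the bonds change lies before the transition state. At the saddle point the six atoms of the ring lie roughly as in the chair form of cyclohexane. How far have the two bonds changed at that point? At the transition state the two forming and breaking bonds stand, on average, at 38% of their change in bond order; under 40% counts as early and over 60% as late, so it is early; the per cent of the stretch measures something else, the place on the way.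

How high does the transition state stand? The climb comes out as a barrier of 7.0 kcal/mol at B3LYP-D3(BJ)/def2-SVP in the gas phase, in electronic energy, above the minimum at the reactant end of the path. Beside it stands a barrier of 10.3 kcal/mol at ωB97M-V/def2-TZVP//B3LYP-D3(BJ)/def2-SVP in the gas phase, in electronic energy, above the minimum at the reactant end of the path.

On the product side of the saddle point the atoms to look at are again C4 and C3, C8 and B2. Once 97% of the stretch of the path in which the bonds change lies behind, the electronic energy at B3LYP-D3(BJ)/def2-SVP in the gas phase has come to 16.8 kcal/mol below the minimum at the reactant end of the path; C4-C3 measures 1.57 Å (bond order 0.96), C8-B2 measures 2.49 Å (0.08). The point at 97% of that stretch is not the path's end: its energy stands 6.0 kcal/mol above the minimum at the product end of the path. The calculation assigns the step a -22.8 kcal/mol reaction energy at B3LYP-D3(BJ)/def2-SVP in the gas phase, in electronic energy, between the minima at the two ends of the path.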